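How high is the barrier for this gold step? That is your question, and the answer waits at the end of a walk that starts from the drawing.

`[Au+:4]<-1(<-[P:1](C2CCCCC2)(C2CCCCC2)C2CCCCC2)<-[C:5](C)#[C:7]1c1c(ccc(c1[NH2:6])[O:3]C)[C@@H]1N(C(=O)[C@H]1O)c1ccccc1>>[Au:4]([C:7]1=[C:5]([NH2+:6]c2c1c(ccc2[O:3]C)[C@H]1[C@@H](C(=O)N1c1ccccc1)O)C)<-[P:1](C1CCCCC1)(C1CCCCC1)C1CCCCC1`

The step is the closure of a five-membered ring by a neighbouring heteroatom on a gold-bound alkyne.

Take the start first. An aromatic ring carries the alkyne through C7, and the other alkyne carbon, C5, carries a methyl group. Gold sits on both alkyne carbons, Au4-C5 and Au4-C7, in one side-on hold.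

OrbMol v2 (a neural network potential) provided the geometries and energies.

In the starting complex Au4 bears tricyclohexylphosphine. Its phosphorus atom is P1, bonded to Au4. On the aromatic ring, the carbon beside the one bearing C7 holds an amino group, with nitrogen N6 and its hydrogen H6. The next carbon along holds a methoxy group through oxygen O3. On the other side of the carbon bearing C7 stands a lactam ring, whose nitrogen carries a phenyl group and whose ring carbon carries a hydroxy group.

Now the end of the step. N6 is bonded to C5, and a five-membered ring stands there, built from N6, C5, C7 and two aromatic carbons. N6 bears a positive charge and keeps H6, and Au4 sits on C7 alone, with its phosphine still attached. As the drawing has it, C5-N6 forms, and Au4-C5 breaks. The whole carries one positive charge overall, and the counterion was left out.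

The drawing leaves some things open. How far apart are N6 and C5 at the saddle point? How far has gold left C5 by then? What happens to the alkyne carbons and the angle at C7? What angle does Au4 hold between P1 and C7? Does H6 stay near O3?

Take the ring-forming atoms first. C5-N6 runs from 2.26 Å in the transition state to 1.51 Å after the step. Now the gold and its alkyne. Before the step Au4-C5 is 2.26 Å, at the saddle point 2.69 Å, after the step 3.06 Å. Au4-C7 passes from 2.31 Å before the step to 2.13 Å at the transition state and to 2.08 Å after the step. C7-C5 goes from 1.23 Å through 1.26 Å at the saddle to 1.34 Å. The angle Au4-C7-C5 runs from 72° through 102° in the transition structure to 126°. The angle P1-Au4-C7 is 170° at the saddle and 172° after the step. Last comes the amino hydrogen. H6···O3 is 2.2 Å before the step, 2.5 Å at the saddle and 2.8 Å after the step.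

That brings us back to your question.

OrbMol v2 aims to copy ωB97M-V/def2-TZVPD; a small network taught at that level on like steps corrected the electronic energies.

The electronic energies hold no zero-point energy.

Gas-phase electronic energy is meant, counted from the starting minimum.

Your answer is a climb of 10.4 kcal/mol to the saddle point.

One starting conformer lies behind the barrier.

The end lies 9.8 kcal/mol below the start. The same profile holds an activation barrier of 20.2 kcal/mol for the way back.

The remaining steps of the cycle were not calculated.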